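Let us put on the board what the forecaster could see: the two drawn molecules, the four-membered ring they close, the list of bonds that change, and the question asked. It could see no energy, no distance and no bond order from any calculation.

The whole step is `C[C:9](O)=[O:7].C/[N:4]=[N:3]\N>>C[N:4]1[N:3](N)[O:7][C:9]1(C)O`. To fix the names, partner A is `C[C:9](=[O:7])O`, which bears O7 and C9, and partner B is `C/[N:4]=[N:3]\N`, which bears N3 and N4. From the drawing, N4-C9 forms and N3-O7 forms, and the four reacting atoms make up a ring of four. N4 bears a methyl group, N3 bears an amino group, and C9 bears a methyl group and a hydroxyl group.

Now the reasoning from the structures alone. The forecaster reasoned that adding two double bonds across each other in a four-membered ring should be costly. It reasoned that the hydroxyl oxygen would donate into the carbonyl group, so that C9 should be a poor place for attack. The forecaster thought that the product, with its small ring and its weak bonds between heteroatoms, should lie above the starting molecules. From these points it expected a high barrier and guessed a value for it.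

On the two new bonds, the forecaster argued that the amino group on N3 would push electron density toward N4, so that N4 should attack C9 ahead of the other contact. It expected O7 to find N3 a reluctant partner, and it guessed that N3-O7 would be the longer of the two distances at the saddle point. The forecaster reasoned that a product lying above the reactants should bring a transition state resembling the product, and it guessed a late one.

Then we turn to what the calculation gives, geometry first. The saddle point shows lengths of 1.53 Å for N4-C9 and 1.84 Å for N3-O7 at the transition state. For reference, the ring once closed has an N4-C9 distance of 1.47 Å at the product end of the path and an N3-O7 distance of 1.50 Å. Before we talk about how far the bonds have come, a convention: charges are IAO charges and bond orders are Wiberg bond orders in the IAO basis, at B3LYP-D3(BJ)/def2-SVP. With that in hand, N4-C9 has made 90% of its change in bond order at the transition state, while N3-O7 has made 61% of its change in bond order. The motion across the saddle point is described by a single imaginary frequency of 260i cm-1, and of the stretching of the two forming bonds in the imaginary mode, N3-O7 makes up 96%.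

What does it cost to get there? Here we need one more convention: unless something else is named, an energy here is an electronic energy at ωB97M-V/def2-TZVP on geometries from B3LYP-D3(BJ)/def2-SVP in the gas phase, and a barrier is counted from the separated molecules. The calculation gives a 53.6 kcal/mol barrier in electronic energy above the separated molecules at ωB97M-V/def2-TZVP//B3LYP-D3(BJ)/def2-SVP in the gas phase. Splitting the cost between the two molecules, the calculation finds that the electronic distortion energy of partner B at B3LYP-D3(BJ)/def2-SVP in the gas phase, 16.3 kcal/mol, is smaller than that of partner A, 46.3 kcal/mol. Set against this is an electronic interaction energy of -12.0 kcal/mol between the two distorted partners at the transition state at B3LYP-D3(BJ)/def2-SVP in the gas phase.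

Now we go down the board guess by guess. On the height of the climb, the blind forecast of 40.0 kcal/mol for the barrier in electronic energy above the separated molecules at ωB97M-V/def2-TZVP//B3LYP-D3(BJ)/def2-SVP in the gas phase came out 13.6 kcal/mol too low. On the carbon-nitrogen contact, the blind forecast of 1.90 Å for N4-C9 at the transition state came out 0.37 Å too long. On the nitrogen-oxygen contact, the forecast of 2.10 Å for N3-O7 came out 0.26 Å too long. On the place of the saddle point along the path, the blind forecast that the transition state would be late holds: the saddle point is late.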